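`C[CH2:4][OH:8].C[C@H](C1CCC1)[CH:9]=[O:7]`

Let us begin with what stands on the board. C4 carries a methyl group and the oxygen O8, and O8 carries H8. In the other molecule C9 is a carbonyl carbon, double-bonded to O7, and its neighbouring carbon bears a methyl group and a cyclobutyl ring. We write the whole thing out: `C[CH2:4][OH:8].C[C@H](C1CCC1)[CH:9]=[O:7]>>C[CH:4]=[O:8].C[C@H](C1CCC1)[CH2:9][OH:7]`.

The step drawn here, read from left to right, is an uncatalysed transfer of two hydrogens from an alcohol to a carbonyl group.

Reading the two sides, H4-C4 breaks and H4-C9 forms, while O8-H8 breaks and H8-O7 forms. C4-O8 gains double-bond character and C9-O7 drops to a single bond.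

What would we look for before any calculation? The forecaster reasoned that no metal or acid would assist the carbonyl group. It reasoned that C9 would be only weakly electrophilic and that H4-C4 would stay unactivated. The forecaster expected the passage of H4 between two carbons to be costly. The forecaster thought the branch next to C9 would push the barrier up a little through electron donation. For the two sides, the forecaster reasoned that the same types of bond would be made and broken, so the net change should be small. It expected the branched aldehyde to be slightly better stabilised than acetaldehyde, so the exchange should be marginally uphill.

Now we fix our convention: unless the sentence names something else, read every energy as electronic energy at ωB97M-V/def2-TZVP on geometries from B3LYP-D3(BJ)/def2-SVP in the gas phase and every barrier as measured from the separated molecules. The calculation gives a 27.4 kcal/mol barrier in electronic energy above the separated molecules at ωB97M-V/def2-TZVP//B3LYP-D3(BJ)/def2-SVP in the gas phase. The blind forecast of 38.0 kcal/mol for the barrier in electronic energy above the separated molecules at ωB97M-V/def2-TZVP//B3LYP-D3(BJ)/def2-SVP in the gas phase turned out 10.6 kcal/mol too high.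

We take the kinds of energy one at a time. Zero-point energy is the first term we bring in, and it leaves us with a 24.8 kcal/mol barrier in electronic energy with zero-point energy above the separated molecules at ωB97M-V/def2-TZVP//B3LYP-D3(BJ)/def2-SVP in the gas phase. The enthalpy of activation is the difference in heat content between the saddle point and the separated molecules, with their vibrational and thermal terms included. Here we write down a 23.9 kcal/mol barrier in enthalpy above the separated molecules at ωB97M-V/def2-TZVP//B3LYP-D3(BJ)/def2-SVP in the gas phase. The next entry on the board is a 36.8 kcal/mol barrier in free energy (harmonic, 1 atm) above the separated molecules at ωB97M-V/def2-TZVP//B3LYP-D3(BJ)/def2-SVP in the gas phase. Our treatment of the low modes comes next, and it gives a 37.6 kcal/mol barrier in free energy (low modes after Grimme, 1 atm) above the separated molecules at ωB97M-V/def2-TZVP//B3LYP-D3(BJ)/def2-SVP in the gas phase. We then turn to the standard state and write a 35.7 kcal/mol barrier in free energy (low modes after Grimme, 1 M) above the separated molecules at ωB97M-V/def2-TZVP//B3LYP-D3(BJ)/def2-SVP in the gas phase.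

Now we keep the geometries and look at other levels of theory. On the geometries optimised at B3LYP-D3(BJ)/def2-SVP, the saddle point's and those of the minima on both sides, the barrier in electronic energy above the separated molecules in the gas phase comes to 19.1 kcal/mol at B3LYP-D3(BJ)/def2-SVP, 22.1 kcal/mol at B3LYP-D3(BJ)/6-31G(d), 25.1 kcal/mol at M06-2X/6-31G(d), 16.8 kcal/mol at PBE0-D3(BJ)/def2-SVP and 27.4 kcal/mol at ωB97M-V/def2-TZVP.

The solvent shifts come last on this side of the board. For the first solvent, going from the gas phase to the SMD (solvation model based on density) continuum model of acetonitrile at B3LYP-D3(BJ)/def2-SVP, in electronic energy, raises the barrier, counted from the separated molecules, by 1.2 kcal/mol. We move on to the second solvent, where going from the gas phase to the SMD (solvation model based on density) continuum model of toluene at B3LYP-D3(BJ)/def2-SVP, in electronic energy, moves the barrier, counted from the separated molecules, by 0.8 kcal/mol: the two values count as about the same.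

Where does the step lead? The step has a reaction energy of -1.2 kcal/mol in electronic energy between the minima at the two ends of the path at ωB97M-V/def2-TZVP//B3LYP-D3(BJ)/def2-SVP in the gas phase. The separated molecules have a reaction energy of -0.5 kcal/mol in electronic energy between the separate, relaxed molecules of the two sides at ωB97M-V/def2-TZVP//B3LYP-D3(BJ)/def2-SVP in the gas phase. The blind forecast of 1.5 kcal/mol for the reaction energy in electronic energy between the separate, relaxed molecules of the two sides at ωB97M-V/def2-TZVP//B3LYP-D3(BJ)/def2-SVP in the gas phase turned out 2.0 kcal/mol too high, which counts as a hit.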